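Bonds to track in `C/[N:1]=[C:7](\C)[O:4][c:9]1ccccc1C=O>>C[N:1]([C:7](C)=[O:4])[c:9]1ccccc1C=O`: C9-N1 has to form and C9-O4 has to break. As drawn, from left to right, this step is a Chapman rearrangement.

Start with the reactant, `C/[N:1]=[C:7](\C)[O:4][c:9]1ccccc1C=O`. It is a benzene ring with two neighbouring substituents. C9 is the ring carbon that carries O4, and the ring carbon next to C9 carries a formyl group. O4 has two single bonds, one to C9 and one to C7, so it links the ring to an open chain. C7 bears a methyl group and is double-bonded to N1. N1 bears a methyl group of its own and has no bond to the ring. The bridge leading away from C9 therefore runs through O4 and C7 to N1, and N1 stands at its other end.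

Four bonds are involved, and all of them lie among C9, O4, C7 and N1. C9 stays in the ring and changes its partner outside the ring, from O4 to N1. O4-C7 rises to a double bond. C7-N1 drops to a single bond. The formyl group and both methyl groups carry through unchanged, and the six ring carbons remain a benzene ring. C7 keeps its methyl group. The product is `C[C:7](=[O:4])[N:1](C)[c:9]1ccccc1C=O`, an amide: N1 now bears three carbons, namely C9, C7 and its methyl group, and O4 is a carbonyl oxygen with C7 as its one neighbour.

Electronic energies in the gas phase, barriers from the reactant at its lowest located minimum; both levels on geometries from B3LYP-D3(BJ)/def2-SVP. Between B3LYP-D3(BJ)/def2-SVP and ωB97M-V/def2-TZVP this step's barrier moves by +0.3 kcal/mol: from 31.9 kcal/mol to 32.2 kcal/mol. That move has a median of +0.3 kcal/mol in its class (117 steps computed alike) and runs from -0.8 kcal/mol to +1.3 kcal/mol in eight of ten: this step lies inside that span. A small median move, +0.3 kcal/mol: what counts on a next step of this class computed alike is the allowance, 1.1 kcal/mol around the barrier at B3LYP-D3(BJ)/def2-SVP with the median added: it held in eight of ten or more of these steps. For this step the sum is 32.2 kcal/mol and the barrier at ωB97M-V/def2-TZVP 32.2 kcal/mol: 0.0 kcal/mol apart, within the allowance; taken as it is, the barrier at B3LYP-D3(BJ)/def2-SVP misses that at ωB97M-V/def2-TZVP by 0.3 kcal/mol; this step is one of the 117 steps counted.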